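The first thought on seeing `CO/[CH:2]=[CH:7]/[CH:8]=[CH:5]/COC/[CH:9]=[CH:1]/OC>>CO[C@@H:2]1[CH:7]=[CH:8][C@@H:5]2COC[C@H:9]2[C@@H:1]1OC` is a question: which atoms have to meet, and what can be read off before any calculation? The step drawn here, read from left to right, is an intramolecular Diels-Alder reaction.

The drawing answers part of that. C2, C7, C8 and C5 make up the diene chain, with a methoxy group on C2. C9 and C1 carry the other double bond, with a second methoxy group on C1. A tether of two methylene groups and an ether oxygen links C5 to C9. Two bonds form, C2-C1 and C5-C9. C7-C8 gains double-bond character, while C2-C7, C8-C5 and C1-C9 each drop to a single bond. The product holds a six-membered carbocycle fused to a five-membered ring that contains the oxygen. The new bond C2-C1 joins the two carbons that bear methoxy groups, and C5-C9 joins two carbons that bear none.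

What could be said about the energy from this alone? The forecaster reasoned that the methoxy group on C2 would raise the occupied frontier orbital of the diene. It reasoned that the enol ether should be electron rich too, and that neither partner would offer a low-lying vacant orbital. The forecaster concluded that this mismatch should cost energy at the barrier. It also expected the tether to add a cost as it twisted to let C5 reach C9.

And the two bonds? The forecaster argued that the two methoxy groups would hinder each other across C2-C1, and that C2 should be the less reactive end of the diene. It reasoned that C5-C9 should have the easier task, with its unsubstituted carbons held close by the tether. It expected a short C5-C9 and a clearly longer C2-C1 at the transition state. The forecaster pictured one bond advanced and the other still long. It concluded that the saddle point should sit roughly midway along the coordinate, a central transition state.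

Each of these claims needs a number, and a height needs its terms: energies are given in electronic energy at ωB97M-V/def2-TZVP//B3LYP-D3(BJ)/def2-SVP in the gas phase, unless something else is named, and a barrier is counted from the reactant at its lowest located minimum. The calculation gives a barrier of 33.7 kcal/mol in electronic energy above the reactant at its lowest located minimum at ωB97M-V/def2-TZVP//B3LYP-D3(BJ)/def2-SVP in the gas phase. The blind forecast of 27.0 kcal/mol for the barrier in electronic energy above the reactant at its lowest located minimum at ωB97M-V/def2-TZVP//B3LYP-D3(BJ)/def2-SVP in the gas phase was 6.7 kcal/mol too low. The step as drawn comes with a reaction energy of -27.5 kcal/mol in electronic energy between the separate, relaxed molecules of the two sides at ωB97M-V/def2-TZVP//B3LYP-D3(BJ)/def2-SVP in the gas phase.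

Is this a true saddle point, and how many stages does the path have? The optimised structure has a single imaginary frequency of 537i cm-1, and the path runs in one stage.

Next come the distances, starting with the bond between the methoxy-bearing carbons. The saddle point has a C2-C1 distance of 2.30 Å at the transition state. The forecast of 2.50 Å for C2-C1 was 0.20 Å too long. On the product side stands a C2-C1 distance of 1.57 Å at the product end of the path.

The tethered pair remains. Its geometry at the saddle point shows a C5-C9 distance of 2.06 Å at the transition state. The forecast of 2.15 Å for C5-C9 was 0.09 Å too long, which counts as a hit. On the product side stands a C5-C9 distance of 1.54 Å at the product end of the path.

Distances alone leave the electrons unaccounted for, and the bond orders are of Wiberg's kind, in the IAO basis and the charges are IAO charges, at B3LYP-D3(BJ)/def2-SVP. How far has each bond come? The new bonds carry a bond order of 0.33 for C2-C1 at the transition state and a bond order of 0.45 for C5-C9. The diene chain has a bond order of 1.42 for C7-C8, a bond order of 1.40 for C2-C7 and a bond order of 1.39 for C8-C5, and its partner has a bond order of 1.38 for C1-C9. C2-C1 has made 35% of its change in bond order, and C5-C9 has made 46% of its change in bond order. On average the two forming bonds stand at 41% of their change in bond order, and the structure has a synchronicity of 0.86 at the transition state. The blind forecast that the transition state would be central holds: the saddle point is central.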